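Which bonds have to be made and broken in `COC=[C:9]=[O:8].C[C:4](F)=[C:2]=O>>CO/C=[C:9]1/[O:8][C:2](=O)[C@@:4]1(C)F`? The step drawn here, read from left to right, is a [2+2] cycloaddition of two ketenes to a 4-alkylidene beta-lactone (the diketene type). Now take the labels, because they tell you the whole change. C4-C9 forms and C2-O8 forms, and no bond breaks outright. C4-C2 drops to a single bond, and C9-O8 drops to a single bond.

What are the two molecules that you start from? `COC=[C:9]=[O:8]` is a ketene with a methoxy group on its end carbon, and that end carbon also bears a hydrogen. It is double-bonded to C9, the central carbon of the ketene unit, and C9 carries O8 by a second double bond. `C[C:4](F)=[C:2]=O` is a ketene as well. C2 is its central carbon, with its own oxygen attached by a double bond, and C4 is its end carbon, which bears a methyl group and a fluorine atom.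

Which atoms does each molecule bring to the new bonds? The methoxy ketene brings C9 and O8, the neighbours in its carbon-oxygen double bond. The fluorinated ketene brings C4 and C2, the neighbours in its carbon-carbon double bond.

And what do you get? The product is `CO/C=[C:9]1/[O:8][C:2](=O)[C@@:4]1(C)F`, and what is new in it is a four-membered ring of C9, O8, C2 and C4. C4 now bears the methyl group, the fluorine atom, C2 and C9, and it is a stereocentre as drawn. C2 bears O8, C4 and its double-bonded oxygen. C9 bears O8, C4 and a double bond outside the ring to the methoxy-bearing carbon.

In this class two molecules meet at the saddle point; level, geometries and harmonic frequencies: B3LYP-D3(BJ)/def2-SVP, gas phase; both barriers count from the separated molecules. Zero-point energy is what a molecule's vibrations keep at absolute zero; a barrier takes in its change from starting point to saddle point. The barrier goes from 7.6 kcal/mol in electronic energy to 8.6 kcal/mol with zero-point energy: by +1.0 kcal/mol. In the 272 reactions counted for this class the median correction is +1.3 kcal/mol, four in five from +0.8 kcal/mol to +1.9 kcal/mol. For a further reaction of the class: its electronic barrier plus 1.3 kcal/mol, margin 0.6 kcal/mol: enough in at least four of five counted reactions. For this reaction the sum is 8.9 kcal/mol, the computed barrier 8.6 kcal/mol: a gap of 0.3 kcal/mol, inside the margin.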